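I start with the drawing: `C/[N:6]=[N+:4](\C)[N-:9]C(=O)C(F)(F)F.CO[C:2](C)=[CH2:7]>>CO[C@@:2]1(C)[N:6](C)[N:4](C)[N:9](C(=O)C(F)(F)F)[CH2:7]1`. On the left, N6 carries a methyl group. N4, the middle nitrogen, carries a second methyl group and the formal plus charge. N9 carries the formal minus charge and a trifluoroacetyl group. In the other molecule, C2 carries a methoxy group and a methyl group, and C7 is a bare methylene end. Now the bonds. N6-C2 forms and N9-C7 forms, so the ring C2, N6, N4, N9, C7 closes. N6-N4 drops to a single bond, and C2-C7 drops to a single bond. The step drawn here, read from left to right, is a 1,3-dipolar cycloaddition of an azimine to an alkene.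

I fix the geometry next. The saddle point, of endo shape, and the minima on both sides were optimised at B3LYP-D3(BJ)/def2-SVP. Every other level I go through is a single point on those geometries. Two questions stay open. How high is the barrier at each level? And how far does each number lie from the one at the geometry's own level?

I settle the convention before any number. Unless something else is named, an energy here is an electronic energy at B3LYP-D3(BJ)/def2-SVP in the gas phase, and a barrier is counted from the separated molecules. I begin at home, where the calculation finds a barrier in electronic energy above the separated molecules at B3LYP-D3(BJ)/def2-SVP in the gas phase that comes to 7.8 kcal/mol. For the two sides of the step I note a reaction energy of -38.6 kcal/mol in electronic energy between the separate, relaxed molecules of the two sides at B3LYP-D3(BJ)/def2-SVP in the gas phase.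

Now I take B3LYP/6-31G(d). Here I write down a barrier in electronic energy above the separated molecules at B3LYP/6-31G(d)//B3LYP-D3(BJ)/def2-SVP in the gas phase that comes to 18.9 kcal/mol. The two sides of the step come out with a reaction energy of -27.1 kcal/mol in electronic energy between the separate, relaxed molecules of the two sides at B3LYP/6-31G(d)//B3LYP-D3(BJ)/def2-SVP in the gas phase. How far is that barrier from my starting number? In electronic energy in the gas phase, the change from B3LYP-D3(BJ)/def2-SVP to B3LYP/6-31G(d)//B3LYP-D3(BJ)/def2-SVP raises the barrier, counted from the separated molecules, by 11.1 kcal/mol.

I move on to another functional, and PBE0-D3(BJ)/def2-SVP is the next stop. The computed values are a barrier in electronic energy above the separated molecules at PBE0-D3(BJ)/def2-SVP//B3LYP-D3(BJ)/def2-SVP in the gas phase that comes to 7.4 kcal/mol and a reaction energy of -46.1 kcal/mol in electronic energy between the separate, relaxed molecules of the two sides at PBE0-D3(BJ)/def2-SVP//B3LYP-D3(BJ)/def2-SVP in the gas phase. What is the shift here? In electronic energy in the gas phase, the change from B3LYP-D3(BJ)/def2-SVP to PBE0-D3(BJ)/def2-SVP//B3LYP-D3(BJ)/def2-SVP moves the barrier, counted from the separated molecules, by 0.4 kcal/mol, which counts as about the same.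

I keep that functional and change the basis set. This step now has a barrier in electronic energy above the separated molecules at PBE0-D3(BJ)/def2-TZVP//B3LYP-D3(BJ)/def2-SVP in the gas phase that comes to 14.5 kcal/mol. For its two sides I record a reaction energy of -36.4 kcal/mol in electronic energy between the separate, relaxed molecules of the two sides at PBE0-D3(BJ)/def2-TZVP//B3LYP-D3(BJ)/def2-SVP in the gas phase. And the shift? In electronic energy in the gas phase, the change from B3LYP-D3(BJ)/def2-SVP to PBE0-D3(BJ)/def2-TZVP//B3LYP-D3(BJ)/def2-SVP raises the barrier, counted from the separated molecules, by 6.7 kcal/mol.

One level remains, ωB97M-V/def2-TZVP. The calculation there has a barrier in electronic energy above the separated molecules at ωB97M-V/def2-TZVP//B3LYP-D3(BJ)/def2-SVP in the gas phase that comes to 17.8 kcal/mol. The two sides of the step stand at a reaction energy of -39.3 kcal/mol in electronic energy between the separate, relaxed molecules of the two sides at ωB97M-V/def2-TZVP//B3LYP-D3(BJ)/def2-SVP in the gas phase. I close with the shift for this level. In electronic energy in the gas phase, the change from B3LYP-D3(BJ)/def2-SVP to ωB97M-V/def2-TZVP//B3LYP-D3(BJ)/def2-SVP raises the barrier, counted from the separated molecules, by 10.0 kcal/mol. Endo and exo go by the alkene's methyl group here, and not by its ether group.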